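I begin with the bonds that form and break, and I want the step in front of me. `CCCSC[C@H]([NH:5]C(C)=O)[C:1](CCl)=[O:7].[RuH:8]<-1<-2<-3<-4<-5<-6(<-[cH]7[cH]1[cH]2[cH]5[cH]4[cH]73)[O:2]CC[NH:6]6C>>CCCSC[C@H]([NH:5]C(C)=O)[C@@H:1](CCl)[OH:7].[Ru:8]<-1<-2<-3<-4<-56(<-[cH]7[cH]5[cH]1[cH]4[cH]3[cH]27)[O:2]CC[N:6]6C`. As drawn, C1-H8 and O7-H6 form, and Ru8-H8 and N6-H6 break. The step is a transfer of two hydrogens, one from ruthenium and one from nitrogen, to a carbonyl group. I read the metal partner next. In the starting complex Ru8 bears benzene and an amino alkoxide. Ru8 also carries H8 as a hydride, and N6 carries H6 and a methyl group. A ring closes through Ru8, O2 and N6, with a two-carbon bridge between the oxygen and the nitrogen. OrbMol v2 (a neural network potential) supplied the energies and structures. Now the other partner. C1-O7 is a ketone carbonyl, and C1 carries a chloromethyl group. The carbon beside C1 is a stereocentre that bears an acetamide nitrogen with H5, plus an arm ending in a propyl thioether. The end drawing gives a secondary alcohol at C1, with one configuration fixed there. The metal partner keeps its benzene ring and its ring through O2 and N6.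

What does the drawing leave open? Do the two molecules meet as separate partners or as a single unit? The two molecules form a single complex at the start and at the end. Can I compare bond lengths along the whole path? No bond lengths are given for the start and the end, as too few were checked. The top of the path is what I have, then. How far has H8 travelled there? Ru8-H8 measures 1.97 Å at the saddle, and at the saddle point C1-H8 is 1.19 Å. The angle Ru8-H8-C1 is 149° in the transition structure. And H6? At the saddle point N6-H6 measures 1.15 Å, and O7-H6 is 1.36 Å in the transition structure. The angle N6-H6-O7 is 169° at the saddle. What about the frame around those two hydrogens? At the saddle point Ru8-N6 is 2.09 Å, and at the saddle point O7-C1 comes to 1.32 Å. Putting the hydrogens together, what stage has the transfer reached? At the saddle point the hydride lies nearer to carbon than to the metal but still bridges both, and the proton is on the move. Does the transfer finish in one stretch? The path runs through to the alcohol, and it is less sure that no ion pair, with the hydride alone moved, lies on the way behind a saddle point of its own. H5 sits on the acetamide nitrogen and O2 sits on the metal, and I want that pair watched. How far apart are they at each point? In the first minimum H5···O2 is 1.8 Å, at the transition state 1.8 Å, in the second minimum 2.0 Å.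

Now the energies. OrbMol v2 imitates ωB97M-V/def2-TZVPD; a small network trained at that level on like steps corrected the electronic energies. Zero-point energy is left out of the electronic energies, while a hydrogen moves in this step. Barriers are counted from the starting form, in gas-phase electronic energy. I read an activation barrier of 12.0 kcal/mol for this step. Just one starting arrangement and conformer of the partners was followed. The end lies at -0.2 kcal/mol against the start, which counts as level.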